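The starting molecule is a five-membered ring of two carbons and three oxygens in a row, and one ring carbon bears a methoxymethyl group. The labelled reaction is `COC[C@@H:2]1[O:4][O:3][O:9][CH2:6]1>>[O+:9]([O-:3])=[CH2:6].COC[CH:2]=[O:4]`. The ring falls apart into an aldehyde that keeps the methoxymethyl group and a three-atom fragment of a methylene end and two oxygens. Two ring bonds break: C6-C2 and O3-O4.

With the aldehyde and the three-atom fragment both coming from one ring, at the product end of the path the product molecules lie side by side in one complex.

The Wiberg bond orders (IAO basis, at B3LYP-D3(BJ)/def2-SVP) of the bonds that change, each at the reactant end of the path, at the transition state and at the product end: C6-C2 0.96, 0.50, 0.00; O3-O4 0.94, 0.33, 0.00; C6-O9 0.97, 1.21, 1.57; O4-C2 0.95, 1.49, 1.93.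

O3-O4 is one of the two oxygen-oxygen bonds of the ring, and C6-C2 is the ring's only carbon-carbon bond. In the calculation, among the bonds that form or break the one furthest along at the transition state is O3-O4, which breaks, at 65% of its change in bond order; the one least far along is C6-C2, which breaks, at 49%.

The synchronicity at the transition state is 0.85: it is counted only over the bonds that form or break (C6-C2 and O3-O4), not over those that only change their order, and 1 would mean that all of them have gone through the same share of their change in bond order.

The transition state has a single imaginary frequency of 441i cm-1; of the stretching of the two breaking bonds in that mode C6-C2 makes up the largest share, 82%.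

Atom by atom, the IAO charge, at B3LYP-D3(BJ)/def2-SVP, in e at the reactant end of the path, the transition state, the product end: C6 -0.05, -0.04, 0.01; O9 -0.19, 0.02, 0.07; O3 -0.05, -0.23, -0.43; O4 -0.23, -0.35, -0.38; C2 0.08, 0.15, 0.27.

O3 is the middle oxygen of the chain of three and ends as the terminal oxygen of the three-atom fragment, drawn there with a negative formal charge. By the computed charges, among the labelled atoms O3 has become more negative by 0.18 e on the way to the transition state, more than any other.

O9 is the ring oxygen between O3 and the methylene carbon C6, drawn in the fragment with a positive formal charge. O9 is an end of neither breaking bond; it sits next to both, joined to O3 on one side and to C6 on the other. For this atom, among the labelled atoms O9 has become more positive by 0.21 e on the way to the transition state, more than any other.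

Opening the ring at C6-C2 and O3-O4 costs a barrier of 26.3 kcal/mol in electronic energy above the reactant at its lowest located minimum at ωB97M-V/def2-TZVP//B3LYP-D3(BJ)/def2-SVP in the gas phase. ωB97M-V/def2-TZVP puts the barriers of this class too high, and here B3LYP-D3(BJ)/def2-SVP happens to be the better guide: in the gas phase it gives this step an electronic barrier of 16.6 kcal/mol above the reactant at its lowest located minimum.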